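Note for later, the step as drawn: `COC(=O)C1CC[C:3](=[O+:1][O-:4])[CH2:6]C1>>COC(=O)[C@H]1CC[C:3]([O:1][OH:4])=[CH:6]C1`. On the left, C3 is a carbon of a six-membered ring and carries the carbonyl oxide unit: O1 is double-bonded to C3 with a formal plus charge, and O4 is bonded to O1 with a formal minus charge. Right next to C3 sits C6, a methylene carbon of the same ring, and one of its two hydrogens is named H6. C3 and C6 have no substituent beyond these oxygens and hydrogens. The methyl ester group stands on the ring carbon three bonds round from C3. The chain C6, C3, O1, O4 links the carbon that holds H6 to the end oxygen. As drawn, from left to right, this step is a 1,4-shift of a hydrogen from the syn alkyl group of a carbonyl oxide to its end oxygen. The H6-C6 bond breaks and the H6-O4 bond forms. C3-O1 drops to a single bond and C6-C3 rises to a double bond. The product has no formal charges: C6 now bears one hydrogen and C3 bears a hydroperoxy group, attached through O1, with H6 at its end on O4. In this class one molecule passes through the saddle point; level, geometries and harmonic frequencies: B3LYP-D3(BJ)/def2-SVP; an ideal gas, 298.15 K, 1 atm; barriers count from the reactant at its lowest located minimum. A free energy of activation holds more than the electronic barrier: the changes in zero-point energy and thermal enthalpy, and the entropy change times minus the temperature. On this step a correction of -2.0 kcal/mol links the electronic barrier, 14.9 kcal/mol, to the barrier in free energy, 12.9 kcal/mol. -2.4 kcal/mol is the median correction over 63 of the class's steps, and -3.4 kcal/mol to -2.0 kcal/mol holds four in five of them; the step told here lies at the upper end of that range. For a further step of the class: its electronic barrier less 2.4 kcal/mol, margin 1.0 kcal/mol: enough in at least four of five counted steps. The rule's answer for this step is 12.5 kcal/mol, the calculated barrier 12.9 kcal/mol; they part by 0.4 kcal/mol: inside the margin.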